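On the board we have this step: `c1[c:8](cc(-c2ccccc2)o1)[O-:1].c1cc([CH2:5][Br:6])ccc1F>>Fc1ccc([CH2:5][O:1][c:8]2cc(oc2)-c2ccccc2)cc1.[Br-:6]`. On seeing these structures, the forecaster pictured O1 attacking C5 from the rear as bromide leaves. The forecaster reasoned that the anion would be bound to the benzylic hydrogens and the ring of its partner, and that part of this binding would have to be given up. The forecaster reasoned that the charge on O1 would spread into the furan ring and, mistakenly, that the phenyl group would extend it a little; the phenyl sits on a carbon that this charge does not reach by resonance. It argued that a bare alkoxide would show a vanishing barrier. The forecaster reasoned that the spreading of charge would temper the nucleophilicity of O1 and give a real barrier. The forecaster argued that the benzylic ring would work the other way and stabilise the transition state by overlap at C5. The forecaster judged that the para fluorine would have only a small effect. The forecaster assumed that bromide would be a good leaving group. It judged that entropy would add only a little to the free energy barrier. The forecaster expected C5-Br6 to be stretched at the saddle point. It expected O1-C5 to be clearly longer there than in the product.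

Now we read the drawing again for ourselves. O1 carries the formal negative charge and sits on C8 of the furan ring. C5 is the methylene carbon of the fluorobenzyl bromide and bears Br6, and the fluorine stands para to it on the benzene ring. As drawn, O1-C5 forms and C5-Br6 breaks. On the right, bromide stands alone with the negative charge. The change drawn is a displacement of halide from an alkyl halide by an aryloxide. The origin of geometries and energies is a neural network potential named OrbMol v2. Counting starts at the complex of the two partners, with gas-phase free energy (low modes treated after Grimme, 1 atm and 298 K), if nothing else is said.

How high is the saddle point? The step carries a barrier of 8.4 kcal/mol. The blind guess of 10.0 kcal/mol for the barrier was 1.6 kcal/mol too high. The barrier comes from one starting conformer.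

Next we look at the arrangement around C5, where the optimised structure has O1-C5-Br6 at 166° in the transition state. Then we ask how far the bonds have changed. Bond orders (Wiberg) and charges come from GFN2-xTB. The saddle point shows O1-C5 with a bond order of 0.27 at the transition state, C5-Br6 with a bond order of 0.50 and O1-C8 with a bond order of 1.28.

We come to the lengths, and we take the breaking bond C5-Br6 now. The calculation yields a C5-Br6 length of 1.98 Å at the start of the path, and the saddle point has a C5-Br6 separation of 2.40 Å in the transition structure. The forecast of 2.34 Å for C5-Br6 proved 0.06 Å too short. For the forming bond, our two pictures give O1-C5 measuring 1.43 Å at the end of the path and O1-C5 at 2.13 Å in the transition state. The forecast of 2.03 Å for O1-C5 was 0.10 Å too short. The potential was trained to match ωB97M-V/def2-TZVPD.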